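Let's begin with the groups at the reacting atoms, as you can read them off the drawing: `C[C:9](=[S:1])[O:6][c:4]1ccccc1C1CCC1>>C[C:9]([S:1][c:4]1ccccc1C1CCC1)=[O:6]`. As drawn, from left to right, this step is a 1,3 shift of an aryl group from oxygen to sulfur in O-aryl thiono compounds. What do you find at C9? A methyl group, a double bond to S1 and a single bond to O6. And at C4? This is a carbon of a benzene ring, bonded to O6, and one of its two ring neighbours carries a cyclobutyl group, a saturated four-membered carbocycle; the other ring neighbour carries a hydrogen. The reactant is the thiono ester of acetic acid with ortho-cyclobutylphenol, its aryl group on oxygen. What is the product? It is the thioester of acetic acid with ortho-cyclobutylthiophenol, its aryl group on sulfur. Which bond is new on the product side? C4-S1 forms, joining the ring carbon to sulfur. Which one is gone? C4-O6 breaks, parting the ring carbon from oxygen. And at C9, what does the drawing show? O6-C9 rises to a double bond, and C9-S1 drops to a single bond. By reaction energy is meant the difference between the reactant and the product, each at its lowest located minimum; the geometries come from B3LYP-D3(BJ)/def2-SVP and stay the same at both levels; all energies are electronic energies in the gas phase. For this step the calculation gives a reaction energy of -10.1 kcal/mol at B3LYP-D3(BJ)/def2-SVP and of -11.1 kcal/mol at ωB97M-V/def2-TZVP, a shift of -1.0 kcal/mol. Over 253 counted steps of this class, the shift has its median at -1.4 kcal/mol; -1.9 kcal/mol to -1.0 kcal/mol holds eight of ten; this step, one of those counted, lies at the upper end of that span. As to a further step of the class, the reaction energy at ωB97M-V/def2-TZVP is estimated as the one at B3LYP-D3(BJ)/def2-SVP less 1.4 kcal/mol, usually to within 0.5 kcal/mol (how far that span reaches from its median); what the margin covers is the shift's spread among the counted steps, not the error of either level. This step by the rule: -10.1 kcal/mol less 1.4 kcal/mol comes to -11.5 kcal/mol; at ωB97M-V/def2-TZVP the calculation gives -11.1 kcal/mol, 0.4 kcal/mol away, inside the margin; the rule aside, 1.0 kcal/mol separates the value at B3LYP-D3(BJ)/def2-SVP from the value at ωB97M-V/def2-TZVP.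

How often such an estimate holds was counted on some computed cases of the class; for further cases it may hold less often.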